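At the reactant end of the path, every bond stands as drawn on the left of this reaction: `C=C/[CH:5]=[N+:7](/C)[O-:8].C/[CH:2]=[N:9]/C>>C=C[C@@H:5]1[N:7](C)[O:8][C@H:2](C)[N:9]1C`. As drawn, from left to right, this step is a 1,3-dipolar cycloaddition of a nitrone to an imine.

In the nitrone `C=C/[CH:5]=[N+:7](/C)[O-:8]`, C5 carries a vinyl group and one hydrogen and is joined by a double bond to N7. N7 also bears a methyl group and O8, and the drawing places a formal positive charge on N7 and a formal negative charge on O8. In the imine `C/[CH:2]=[N:9]/C`, C2 carries a methyl group and one hydrogen and is joined by a double bond to N9, which bears another methyl group.

The product `C=C[C@@H:5]1[N:7](C)[O:8][C@H:2](C)[N:9]1C` contains a ring of five atoms, running C5, N7, O8, C2, N9 and back to C5. The nitrone supplies three of these atoms, C5, N7 and O8, and the imine supplies the other two, C2 and N9. Reading across the arrow, two bonds form, C5-N9 and O8-C2, and these close the ring. C5-N7 drops to a single bond, and N9-C2 drops to a single bond. The formal charges on N7 and O8 are absent from the product as drawn. The vinyl group stays on C5, and the three methyl groups stay on N7, C2 and N9. C5 and C2 are stereocentres in the product as drawn. The discussion concerns one case, the exo transition state, in which the reacting atoms form a ring of five atoms.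

By bond order is meant the Wiberg bond order in the IAO basis. Unless something else is named, an energy here is an electronic energy at B3LYP-D3(BJ)/def2-SVP in the gas phase, and a barrier is counted from the complex of the two partners.

The atoms to look at are the two pairs that the new bonds join, C5 with N9 and O8 with C2. At 3% of the stretch of the path in which the bonds change the electronic energy at B3LYP-D3(BJ)/def2-SVP in the gas phase is 6.7 kcal/mol above the complex of the two partners, with C5-N9 at 2.56 Å (bond order 0.05), O8-C2 at 2.45 Å (0.07).

Where does the transition state lie? The transition state comes at 51% of the stretch of the path in which the bonds change. How high does it stand? The calculation gives a barrier in electronic energy above the complex of the two partners at B3LYP-D3(BJ)/def2-SVP in the gas phase that comes to 20.6 kcal/mol, and beside it stands a barrier in electronic energy above the complex of the two partners at ωB97M-V/def2-TZVP//B3LYP-D3(BJ)/def2-SVP in the gas phase that comes to 21.1 kcal/mol. How far have the two forming bonds changed at that saddle point? The two forming bonds have made 43% of their change in bond order at the transition state, on average: by that measure (under 40% early, over 60% late) it is central; where it lies on the way, in per cent of the stretch, is another measure. The path has a single stage.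

The pair of bonds to read once again is C5-N9 and O8-C2, now at the close of the stretch. At 100% of the stretch of the path in which the bonds change the electronic energy at B3LYP-D3(BJ)/def2-SVP in the gas phase is 1.2 kcal/mol below the complex of the two partners, with C5-N9 at 1.48 Å (bond order 0.95), O8-C2 at 1.51 Å (0.86). The point at 100% of that stretch is not the path's end: its energy stands 6.2 kcal/mol above the minimum at the product end of the path. The step as a whole has a reaction energy of -7.4 kcal/mol in electronic energy between the minima at the two ends of the path at B3LYP-D3(BJ)/def2-SVP in the gas phase.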